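Two molecules meet here, and the drawn structures already say where the groups stand. The diene `C=CC(=C)CC`, labelled `CC[C:4]([CH:8]=[CH2:7])=[CH2:3]`, is a chain of four carbons, C3, C4, C8 and C7, with C3 and C7 as its ends. An ethyl group sits on the inner carbon C4, next to C3, and the other inner carbon, C8, carries only hydrogen. The partner `C=CC(N)=O`, labelled `NC(=O)[CH:9]=[CH2:1]`, has a double bond between C9 and C1. The amide group sits on C9, and C1 is a bare methylene end.

What can the two do with each other? Each end of the diene must find one end of the double bond between C9 and C1, and that can happen in two ways. In the para pairing, C7-C9 and C3-C1 form, which puts the carbon with the ethyl group and the carbon with the amide group across the new ring from each other: `CC[C:4]([CH:8]=[CH2:7])=[CH2:3].NC(=O)[CH:9]=[CH2:1]>>CC[C:4]1=[CH:8][CH2:7][C@@H:9](C(N)=O)[CH2:1][CH2:3]1`. In the meta pairing, C7-C1 and C3-C9 form: `CC[C:4]([CH:8]=[CH2:7])=[CH2:3].NC(=O)[CH:9]=[CH2:1]>>CC[C:4]1=[CH:8][CH2:7][CH2:1][C@H:9](C(N)=O)[CH2:3]1`. Either way C8-C4 rises to a double bond, and C7-C8, C4-C3 and C9-C1 drop to single bonds. Each pairing also comes as an endo and an exo path with the same bonds, which makes four paths, each with a ring of six reacting atoms at its transition state. The para paths end at `CC[C:4]1=[CH:8][CH2:7][C@@H:9](C(N)=O)[CH2:1][CH2:3]1` and `CC[C:4]1=[CH:8][CH2:7][C@H:9](C(N)=O)[CH2:1][CH2:3]1`, which are mirror images; the drawn hand is arbitrary, as each path gives both enantiomers. The meta paths end at one drawn structure, `CCC1=CCC[C@H](C(N)=O)C1`.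

From the structures alone, what order of barriers would one expect? The forecaster reasoned that the ethyl group on C4 would be a weak donor pushing density mainly toward C7, which is probably the wrong end, as a donor on C4 mainly enriches C3. It reasoned that the amide group would pull density from C1, but mistook C9 for the carbon wanting the richest end of the diene, when that pull makes C1 the electrophilic carbon. The forecaster judged that the para pairing would match the polarities it had assumed and that the meta pairing would mismatch them. The forecaster expected that the endo approach would be preferred within each pairing. The amide group should interact with the developing ring system there. The forecaster thought that the difference between the pairings should exceed the difference between endo and exo. The forecaster expected that the barriers would rise from the endo para path through the exo para path and the endo meta path to the exo meta path.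

Barriers are counted from the separated molecules; unless something else is named they are given in electronic energy, in the gas phase, at ωB97M-V/def2-TZVP//B3LYP-D3(BJ)/def2-SVP. Turning to the ordering of the four paths, the blind forecast that the barriers would rise in the order the endo para path, the exo para path, the endo meta path and the exo meta path stays open: the calculation does not settle it: in rising order of the barrier in electronic energy above the separated molecules at ωB97M-V/def2-TZVP//B3LYP-D3(BJ)/def2-SVP in the gas phase: the endo para path, 16.9 kcal/mol, and the endo meta path, 17.1 kcal/mol, and the exo para path, 17.3 kcal/mol, and the exo meta path, 17.8 kcal/mol, about the same.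

What do the two forming bonds look like at each saddle point? Take the para pairing, with C7-C9 and C3-C1 as its new bonds. C7-C9 at the transition state of the endo para path, 2.43 Å, is longer than C3-C1, 2.15 Å. Next comes the exo approach of that pairing: C3-C1 at the transition state of the exo para path, 2.11 Å, is shorter than C7-C9, 2.45 Å. The meta pairing has C7-C1 and C3-C9 as its new bonds. C3-C9 at the transition state of the endo meta path, 2.40 Å, is longer than C7-C1, 2.12 Å. Its exo approach comes next: C7-C1 at the transition state of the exo meta path, 2.12 Å, is shorter than C3-C9, 2.41 Å.

How far apart do the barriers stand? The barrier in electronic energy above the separated molecules at ωB97M-V/def2-TZVP//B3LYP-D3(BJ)/def2-SVP in the gas phase of the endo para path and that of the endo meta path lie 0.2 kcal/mol apart, which counts as about the same. The endo para path and the endo meta path lie too close to name a winner. The para pair has its own gap: the barrier in electronic energy above the separated molecules at ωB97M-V/def2-TZVP//B3LYP-D3(BJ)/def2-SVP in the gas phase of the endo para path and that of the exo para path lie 0.4 kcal/mol apart, which counts as about the same. The calculation gives a range of 0.9 kcal/mol between the lowest and the highest value of the barrier in electronic energy above the separated molecules at ωB97M-V/def2-TZVP//B3LYP-D3(BJ)/def2-SVP in the gas phase in the series.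

How far along are the paths at these points? Bond orders are Wiberg bond orders in the IAO basis and charges are IAO charges, at B3LYP-D3(BJ)/def2-SVP. The transition state is early in all four paths. C9 carries the amide group on every path, and its charge can be set side by side across the four. The para pairing shows -0.21 e on C9 at the transition state of the endo para path and -0.21 e on C9 at the transition state of the exo para path. The meta pairing shows -0.20 e on C9 at the transition state of the endo meta path and -0.21 e on C9 at the transition state of the exo meta path.

And the products? In rising order of the reaction energy in electronic energy between the separate, relaxed molecules of the two sides at ωB97M-V/def2-TZVP//B3LYP-D3(BJ)/def2-SVP in the gas phase: the endo para path, -47.7 kcal/mol, and the exo para path, -47.7 kcal/mol, and the endo meta path, -47.6 kcal/mol, and the exo meta path, -47.6 kcal/mol, about the same.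

One more set of barriers remains. The calculation also yields a 9.1 kcal/mol barrier in electronic energy above the separated molecules at B3LYP-D3(BJ)/def2-SVP in the gas phase on the endo para path. Beside it stands a 10.7 kcal/mol barrier in electronic energy above the separated molecules at B3LYP-D3(BJ)/def2-SVP in the gas phase on the exo para path. Then comes a 10.0 kcal/mol barrier in electronic energy above the separated molecules at B3LYP-D3(BJ)/def2-SVP in the gas phase on the endo meta path. The fourth value is an 11.1 kcal/mol barrier in electronic energy above the separated molecules at B3LYP-D3(BJ)/def2-SVP in the gas phase on the exo meta path.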